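Bonds to track in `COCCC[C:3](C)([CH3:2])[S@:9](C)=[O:6]>>COCCC[C:3](C)=[CH2:2].C[S:9][OH:6]`: H2-O6 has to form, while H2-C2 and C3-S9 have to break.

The step drawn here, read from left to right, is a sulfoxide syn elimination.

The reactant, `COCCC[C:3](C)([CH3:2])[S@:9](C)=[O:6]`, is a single molecule with a stereocentre at S9, drawn with a defined configuration. S9 carries a methyl group, the doubly bonded oxygen O6 and the carbon C3. C3 bears no hydrogen: its four neighbours are S9, the methyl carbon C2, a second methyl group and a chain of three methylene groups capped by a methoxy group. H2 is one of the three hydrogens on C2, and O6 is the atom that takes it up. Two molecules come out. One, `COCCC[C:3](C)=[CH2:2]`, is an alkene in which C2-C3 rises to a double bond, with C2 now a methylene end and C3 bearing the methyl group and the methoxy-capped chain. The other, `C[S:9][OH:6]`, in which S9-O6 drops to a single bond, has S9 bearing its methyl group and a hydroxyl group made up of O6 and the former H2.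

One level throughout, B3LYP-D3(BJ)/def2-SVP, gas phase, geometries and harmonic frequencies included; in this class one molecule passes through the saddle point; each barrier is taken from the reactant at its lowest located minimum. The zero-point energy is the vibrational energy left at absolute zero; the saddle point's share less the starting point's is added to the electronic barrier. In electronic energy the barrier is 26.3 kcal/mol, with zero-point energy 21.7 kcal/mol: this step's correction comes to -4.6 kcal/mol. Counted over 127 of the class's steps, the correction has a median of -3.9 kcal/mol; the middle four fifths reach from -4.3 kcal/mol to -3.6 kcal/mol; the step told here lies under that range. With 3.9 kcal/mol taken off, the electronic barrier met the barrier with zero-point energy within 0.4 kcal/mol in at least four of five counted steps; the same serves for a further step of the class. For this step the median correction gives 22.4 kcal/mol, the computed barrier 21.7 kcal/mol: a gap of 0.7 kcal/mol, outside the margin.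

How often such an estimate holds was counted on some computed cases of the class; for further cases it may hold less often.

B3LYP-D3(BJ)/def2-SVP puts this step's electronic barrier too low: on the same geometries ωB97M-V/def2-TZVP gives 36.3 kcal/mol.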